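`O=[C:1]=[C:8](Cl)Cl.FC(F)(F)[C:9]#[CH:3]`

The question is which bonds change in the step below, how far its barrier differs between two kinds of calculation on one set of geometries, and what to allow for on a next step of its class. As drawn, two chlorine atoms sit on C8 of the ketene, right next to C1, the central carbon that carries the oxygen; a trifluoromethyl group sits on C9 of the alkyne, right next to C3, the terminal carbon that carries one hydrogen. The step as drawn is `O=[C:1]=[C:8](Cl)Cl.FC(F)(F)[C:9]#[CH:3]>>O=[C:1]1[C:8](Cl)(Cl)[CH:3]=[C:9]1C(F)(F)F`.

As drawn, from left to right, this step is a [2+2] cycloaddition of a ketene with an alkyne to a cyclobutenone.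

The ketene has two double bonds in a row, the carbon-oxygen bond and C8-C1, with C1 shared between them. The alkyne has its triple bond, C9-C3, at the end of the chain. Each molecule brings two adjacent reacting carbons: C1 and C8 from the ketene, C9 and C3 from the alkyne. The pairing as drawn joins the carbon with the two chlorine atoms to the carbon with the hydrogen, and the carbon with the oxygen to the carbon with the trifluoromethyl group. Two bonds form, C8-C3 and C1-C9. C8-C1 drops to a single bond, and C9-C3 goes from triple to double. The carbon-oxygen double bond and the bonds to chlorine, fluorine and hydrogen stand on both sides of the arrow. The two new bonds close a four-membered ring of C1, C8, C3 and C9, in which C1 is a ketone carbon, C8 holds both chlorine atoms, and C9-C3 is the ring's double bond.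

On geometries from B3LYP-D3(BJ)/def2-SVP throughout: electronic energies in the gas phase, with barriers from the separated molecules. This step's barrier reads 22.8 kcal/mol at B3LYP/def2-SVP and 16.5 kcal/mol at B3LYP-D3(BJ)/def2-SVP, a move by -6.3 kcal/mol. Its class, 65 steps computed alike, has a median of -5.9 kcal/mol for that change, with eight of ten from -7.9 kcal/mol to -4.7 kcal/mol: this step lies inside that span. In eight of ten or more of these steps the class's median, added to the barrier at B3LYP/def2-SVP, gave the barrier at B3LYP-D3(BJ)/def2-SVP to within 2.0 kcal/mol: on a next step of the class computed alike allow for that much. For this step the sum is 16.9 kcal/mol and the barrier at B3LYP-D3(BJ)/def2-SVP 16.5 kcal/mol: 0.4 kcal/mol apart, within the allowance; taken as it is, the barrier at B3LYP/def2-SVP misses that at B3LYP-D3(BJ)/def2-SVP by 6.3 kcal/mol; this step is itself among the 65 steps counted.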